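How far does the barrier of this step shift between the two kinds of calculation, and what should I allow for on a next step of its class?

Start with what stands at the reacting atoms in the drawing, `C/C=[C:7](\C)[O:2][C:4](N)=[CH2:8]>>C/C=[C:7](\C)[CH2:8][C:4](N)=[O:2]`: C4 carries an amino group, C7 carries a methyl group, and C8 is a methylene end. The bonds that change in this step: a carbon-carbon bond forms, a carbon-oxygen bond breaks, a carbon-oxygen single bond becomes a double bond and a carbon-carbon double bond becomes a single bond; the members of its class, steps that start from one molecule, drawn from a public data set and recomputed here, share this pattern. Membership goes by the changing bonds and by which of them share an atom, not by what else the molecule bears; the largest member has 10 non-hydrogen atoms.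

Now let us go through the step slowly, atom by atom. The reactant `[CH2:8]=[C:4](N)[O:2]/[C:7](C)=C/C` is an ether: O2 joins C4 and C7, and each of these two carbons carries a carbon-carbon double bond, C4 to the methylene carbon C8, and C7 to a carbon bearing a further methyl group. The C7-O2 bond breaks, and the new bond C7-C8 forms at the methylene end. C4-O2 rises to a double bond, and C4-C8 drops to a single bond. At the saddle point, C4, O2, C7 and C8 form a ring of four atoms. The product `C/C=[C:7](\C)[CH2:8][C:4](N)=[O:2]` is an amide: O2 is now a carbonyl oxygen bonded to C4 alone, and C8 is a methylene group linking C4 to C7.

Gas phase, electronic energies, barriers from the minimum at the reactant end of the path; the geometries come from B3LYP-D3(BJ)/def2-SVP. This step's barrier reads 60.7 kcal/mol at B3LYP/def2-SVP and 60.2 kcal/mol at B3LYP-D3(BJ)/def2-SVP, a move by -0.5 kcal/mol. Eight of ten of the 82 steps of its class computed alike show a move between -1.8 kcal/mol and -0.1 kcal/mol, with a median of -0.6 kcal/mol: this step lies inside that span. Here the allowance outweighs the class's median move, -0.6 kcal/mol; for a next step of this class computed alike, add the class's median to its barrier at B3LYP/def2-SVP and allow 1.2 kcal/mol either way for the barrier at B3LYP-D3(BJ)/def2-SVP: it held in eight of ten or more of these steps. If nothing is added, this step's barrier at B3LYP/def2-SVP is 0.5 kcal/mol off the one at B3LYP-D3(BJ)/def2-SVP; the sum with the median, 60.1 kcal/mol, is 0.1 kcal/mol off, within the allowance. This step is one of the 82 steps counted.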